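`CC(=O)c1ccc(-c2ccc[c:2]([N+:1]#[C-:3])c2)cc1`

Notes to self, one step, one molecule. Start with what is drawn. C2 is a carbon of a benzene ring and carries the isocyanide nitrogen N1. N1 has the formal plus charge and is triply bonded to the terminal carbon C3, which has the formal minus charge. The ring atoms next to C2 carry only hydrogen. One position further round, meta to C2, sits a second benzene ring, and that ring has an acetyl group para to the link between the rings.

The reaction as drawn: `CC(=O)c1ccc(-c2ccc[c:2]([N+:1]#[C-:3])c2)cc1>>CC(=O)c1ccc(-c2ccc[c:2]([C:3]#[N:1])c2)cc1`.

As drawn, from left to right, this step is a rearrangement of an isocyanide to a nitrile.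

Reading the two sides, C2-C3 forms and C2-N1 breaks.

The forecaster pictured the aryl ring bridging between N1 and C3, and it thought that this should ease the shift relative to an alkyl group. The forecaster reasoned that the acetyl group is remote and withdraws only weakly across the link between the rings. It expected a barrier close to that of plain phenyl isocyanide, raised slightly by the acetyl group. The forecaster judged the terminal carbon of the isocyanide to be formally divalent. It reasoned that a nitrile triple bond plus a carbon-carbon single bond should lie strongly below that arrangement. It expected conjugation of the cyano group with the ring to add slightly to the energy released.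

Now for the numbers, with the convention fixed once: barriers are counted from the reactant at its lowest located minimum; unless something else is named they are given in electronic energy, in the gas phase, at ωB97M-V/def2-TZVP//B3LYP-D3(BJ)/def2-SVP.

The calculation gives a 37.1 kcal/mol barrier in electronic energy above the reactant at its lowest located minimum at ωB97M-V/def2-TZVP//B3LYP-D3(BJ)/def2-SVP in the gas phase.

The blind forecast of 38.0 kcal/mol for the barrier in electronic energy above the reactant at its lowest located minimum at ωB97M-V/def2-TZVP//B3LYP-D3(BJ)/def2-SVP in the gas phase was 0.9 kcal/mol too high, which counts as a hit.

For the step as a whole, the two sides are separated by a reaction energy of -19.6 kcal/mol in electronic energy between the separate, relaxed molecules of the two sides at ωB97M-V/def2-TZVP//B3LYP-D3(BJ)/def2-SVP in the gas phase.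

As for the overall energy, the blind forecast of -21.0 kcal/mol for the reaction energy in electronic energy between the separate, relaxed molecules of the two sides at ωB97M-V/def2-TZVP//B3LYP-D3(BJ)/def2-SVP in the gas phase was 1.4 kcal/mol too low, which counts as a hit.

Next question: where does the count start? Taken from the end of the path itself, the climb comes out as a 37.1 kcal/mol barrier in electronic energy above the minimum at the reactant end of the path at ωB97M-V/def2-TZVP//B3LYP-D3(BJ)/def2-SVP in the gas phase.

Then the method, which is the other thing this calculation varies: with the saddle point and the minima on both sides kept as optimised at B3LYP-D3(BJ)/def2-SVP, the barrier in electronic energy above the reactant at its lowest located minimum in the gas phase comes to 42.2 kcal/mol at B3LYP-D3(BJ)/def2-SVP, 38.8 kcal/mol at B3LYP/6-31G(d), 38.3 kcal/mol at ωB97X-D/6-311+G(d,p), 38.9 kcal/mol at ωB97X-D/def2-TZVP and 37.1 kcal/mol at ωB97M-V/def2-TZVP.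

Going through the shifts one at a time, in electronic energy in the gas phase, the change from B3LYP-D3(BJ)/def2-SVP to B3LYP/6-31G(d)//B3LYP-D3(BJ)/def2-SVP lowers the barrier, counted from the reactant at its lowest located minimum, by 3.4 kcal/mol.

Next on the list, in electronic energy in the gas phase, the change from B3LYP-D3(BJ)/def2-SVP to ωB97X-D/6-311+G(d,p)//B3LYP-D3(BJ)/def2-SVP lowers the barrier, counted from the reactant at its lowest located minimum, by 3.9 kcal/mol.

And for the remaining one, in electronic energy in the gas phase, the change from B3LYP-D3(BJ)/def2-SVP to ωB97X-D/def2-TZVP//B3LYP-D3(BJ)/def2-SVP lowers the barrier, counted from the reactant at its lowest located minimum, by 3.3 kcal/mol.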